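The case under discussion is `CC(=O)O[C:6]([CH:4]=[CH2:2])=[CH2:5].FC(F)[CH:7]=[O:3]>>CC(=O)O[C:6]1=[CH:4][CH2:2][C@H:7](C(F)F)[O:3][CH2:5]1`. On the diene, the acetoxy group stands on C6, an inner carbon, and C6 is bonded to the methylene end C5. The other inner carbon, C4, bears a hydrogen and is bonded to the second methylene end, C2. On the aldehyde, the difluoromethyl group and a hydrogen stand on the carbonyl carbon C7, which is double-bonded to O3. Each reacting end of the diene therefore has a neighbour or a substituent that can be named from the drawing alone.

Two bonds form, C2-C7 and C5-O3. C2-C4, C6-C5 and C7-O3 each drop to a single bond, while C4-C6 rises to a double bond. The product is a six-membered ring containing O3, and the acetoxy group stays on C6, now at the ring double bond. As drawn, from left to right, this step is a hetero-Diels-Alder reaction of a diene with a heterodienophile.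

The saddle point and the minima on both sides were optimised at B3LYP-D3(BJ)/def2-SVP. At that saddle point the reacting atoms form a ring of six atoms, and its shape is exo. PBE0-D3(BJ)/def2-TZVP and ωB97X-D/def2-TZVP enter as single points on those geometries. The drawing states which bonds change, but it carries no energy. What, then, does each of these two levels do to the barrier, and how high is the barrier at each level?

What follows is electronic energy at B3LYP-D3(BJ)/def2-SVP in the gas phase, with each barrier counted from the separated molecules, wherever nothing else is named. With B3LYP-D3(BJ)/def2-SVP as the reference, PBE0-D3(BJ)/def2-TZVP//B3LYP-D3(BJ)/def2-SVP gives a barrier, counted from the separated molecules, that is 1.2 kcal/mol higher, in electronic energy in the gas phase. For the second single-point level, with B3LYP-D3(BJ)/def2-SVP as the reference, ωB97X-D/def2-TZVP//B3LYP-D3(BJ)/def2-SVP gives a barrier, counted from the separated molecules, that is 7.6 kcal/mol higher, in electronic energy in the gas phase.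

Now the barriers themselves, level by level. Keeping the structures of the saddle point and of the minima on both sides as B3LYP-D3(BJ)/def2-SVP gave them, the barrier in electronic energy above the separated molecules in the gas phase is 14.1 kcal/mol at B3LYP-D3(BJ)/def2-SVP, 15.3 kcal/mol at PBE0-D3(BJ)/def2-TZVP and 21.7 kcal/mol at ωB97X-D/def2-TZVP.

What separates the two sides of the step, `C=CC(=C)OC(C)=O` with `O=CC(F)F` on the left and `CC(=O)OC1=CC[C@H](C(F)F)OC1` on the right? The level of the optimisation yields a -34.4 kcal/mol reaction energy at B3LYP-D3(BJ)/def2-SVP in the gas phase, in electronic energy, between the separate, relaxed molecules of the two sides. The first single-point level yields a -37.8 kcal/mol reaction energy at PBE0-D3(BJ)/def2-TZVP//B3LYP-D3(BJ)/def2-SVP in the gas phase, in electronic energy, between the separate, relaxed molecules of the two sides. The second single-point level yields a -33.6 kcal/mol reaction energy at ωB97X-D/def2-TZVP//B3LYP-D3(BJ)/def2-SVP in the gas phase, in electronic energy, between the separate, relaxed molecules of the two sides.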